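Which groups sit on or next to the reacting atoms of `COC(=O)C[N+:3]([BH-:9](C)C)=[CH2:1]>>COC(=O)C[N:3]([B:9](C)C)[CH3:1]`? Boron B9 bears two methyl groups and the hydrogen H9, and it has a formal negative charge. Nitrogen N3 has a formal positive charge, and next to it stands a methylene group bearing the methyl ester group. C1 is a methylene end, double-bonded to N3.

The step drawn here, read from left to right, is a hydride shift from boron to carbon in the Lewis adduct of a borane and an imine. The step starts from the Lewis adduct of the borane and the imine, and the B-N bond stays; the saddle point and the path are computed here for that adduct alone, in the gas phase.

What is each molecule? The left side is a single molecule with both formal charges inside it: the imine carbon is C1, the imine nitrogen is N3, and the borane part is B9 with its two methyl groups and H9. The right side is a neutral aminoborane: B9 is three-coordinate and uncharged as drawn, N3 is an uncharged amine nitrogen, and C1 is now a methyl group on N3.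

Which bonds differ between the two sides? The new bond is H9-C1, and it forms at the methylene end. The bond B9-H9 is lost. C1-N3 drops to a single bond. H9 is the third hydrogen of the methyl group on the right side.

The level is B3LYP-D3(BJ)/def2-SVP in the gas phase, for geometries and harmonic frequencies too; a reaction energy here is the product side's energy less the reactant side's, taken between the reactant and the product, each at its lowest located minimum; throughout this class one molecule becomes another. A correction of +1.1 kcal/mol leads from this step's reaction energy of -37.0 kcal/mol in electronic energy to -35.9 kcal/mol with zero-point energy.

Every vibration keeps some energy even at absolute zero, its zero-point energy; no molecule is gained or lost here, so the correction reflects stiffer or softer vibrations, not more or fewer of them. Across all classes, over 14,077 computed steps in which one molecule becomes another (none larger than 26 non-hydrogen atoms), the correction has a median of 0.0 kcal/mol, and four in five lie between -0.9 kcal/mol and +1.8 kcal/mol; for a step whose class is not counted, that gives: the electronic reaction energy as it stands, margin 1.8 kcal/mol.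

In this one class 90 steps are counted: median correction +1.8 kcal/mol, four fifths of them between +1.1 kcal/mol and +2.8 kcal/mol; this step's own correction lies at the lower end of that range. Knowing the class sharpens the estimate: add 1.8 kcal/mol to the electronic reaction energy of a further step to reach the one with zero-point energy, margin 1.0 kcal/mol (how far that range reaches from its median); both margins are on the correction between the two kinds of energy, neither on the level's own error.

Worked on this step, the rule by the count of molecules keeps -37.0 kcal/mol; computed: -35.9 kcal/mol; 1.1 kcal/mol apart, inside the count's margin of 1.8 kcal/mol. The class's rule yields -37.0 kcal/mol plus 1.8 kcal/mol, that is -35.2 kcal/mol, and leaves 0.7 kcal/mol to the computed -35.9 kcal/mol: inside the class's margin of 1.0 kcal/mol; here the class's rule comes nearer.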